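How high is the barrier in this step, and how far have the bonds come at its transition state?

Let us take it slowly, from the start. The forecaster could see the drawn structures and the bonds that change; it could see no number from the calculation. This is the step it had in front of it: `CC(C)/[CH:5]=[S+:1]/[O-:7].COC(=O)OC[C:4]#[CH:3]>>COC(=O)OC[C:4]1=[CH:3][C@H:5](C(C)C)[S:1][O:7]1`. The step drawn here, read from left to right, is a 1,3-dipolar cycloaddition of a sulfine (a thiocarbonyl oxide) to an alkyne. Partner A is `CC(C)/[CH:5]=[S+:1]/[O-:7]`, which bears S1, C5 and O7, and partner B is `[CH:3]#[C:4]COC(=O)OC`, which bears C3 and C4.

Before any number, read the drawing atom by atom. In partner A, C5 carries a hydrogen and the isopropyl group and is double-bonded to S1. S1 bears a formal positive charge and is bonded to O7, which bears a formal negative charge. Partner B ends in the terminal carbon C3, triple-bonded to C4, and C4 carries a methylene group that leads through an oxygen into the carbonate group. Two bonds form, C5-C3 and O7-C4. C5-S1 drops to a single bond and C3-C4 drops to a double bond. The drawn product holds a ring of five atoms: C3, C4, O7, S1 and C5.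

Now follow the forecaster's reasoning. The forecaster reasoned that C5 would be the softer end of the dipole and O7 the harder end. It expected bonding at carbon to run ahead of bonding at oxygen. The forecaster argued that the carbonate group would polarise the triple bond and that C3 would be the site a nucleophilic carbon would prefer. Both lines of thought should leave C5-C3 clearly shorter than O7-C4 at the transition state. The forecaster reasoned that the alkyne would have to bend out of linearity and that the carbonate group would activate it only weakly. It expected a barrier above those of highly activated partners and below that of an unactivated hydrocarbon. The forecaster pictured both forming bonds still long and the alkyne only partly bent. The forecaster judged the transition state to be central.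

Now let us go to the calculation, and to the saddle point itself. The optimised structure has a single imaginary frequency of 402i cm-1, and the path has a single stage.

Take the new carbon-carbon bond to begin with. The saddle point shows a C5-C3 distance of 2.13 Å at the transition state. The forecast of 2.20 Å for C5-C3 came out 0.07 Å too long, which counts as a hit. The close of the path then brings a C5-C3 distance of 1.51 Å at the product end of the path.

The oxygen end comes next. Here the saddle point has an O7-C4 distance of 2.27 Å at the transition state. The forecast of 2.40 Å for O7-C4 came out 0.13 Å too long, which counts as a hit. The close of the path then gives an O7-C4 distance of 1.36 Å at the product end of the path.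

Lengths are one measure of a bond, and bond orders are another. The charges are IAO charges and the bond orders are of Wiberg's kind, in the IAO basis, at B3LYP-D3(BJ)/def2-SVP. The two forming bonds show a bond order of 0.38 for C5-C3 at the transition state and a bond order of 0.24 for O7-C4. Among the bonds already present, the same structure has a bond order of 1.32 for C5-S1, a bond order of 2.48 for C3-C4 and a bond order of 1.16 for S1-O7.

Now read the two forming bonds as progress: C5-C3 has covered 37% of the way to its product bond order, and O7-C4 has covered 22% of the way to its product bond order. On average the two forming bonds stand at 30% of their change in bond order, with a synchronicity of 0.75 at the transition state. Of the stretching of the two forming bonds in the imaginary mode, C5-C3 makes up 65%. At the transition state, O7-C4 is less advanced than C5-C3. Along the path C5-C3 changes before O7-C4. The blind forecast that the transition state would be central does not hold: the transition state is early.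

That leaves your first question, the cost of the step. Begin with the frontier orbitals of the two partners: the gap from the HOMO of partner B to the LUMO of partner A at B3LYP-D3(BJ)/def2-SVP, 5.8 eV, is smaller than the gap from the HOMO of partner A to the LUMO of partner B at B3LYP-D3(BJ)/def2-SVP, 6.9 eV.

Now the energies. What follows is electronic energy at ωB97M-V/def2-TZVP on geometries from B3LYP-D3(BJ)/def2-SVP in the gas phase wherever nothing else is named, with each barrier counted from the complex of the two partners. Reshaping the two partners has its price: the electronic distortion energy of partner A at B3LYP-D3(BJ)/def2-SVP in the gas phase, 13.0 kcal/mol, is larger than that of partner B, 8.3 kcal/mol. Against that price stands an electronic interaction energy of -13.7 kcal/mol between the two distorted partners at the transition state at B3LYP-D3(BJ)/def2-SVP in the gas phase. The 13.0 kcal/mol of electronic energy to distort partner A, the 8.3 kcal/mol of electronic energy to distort partner B and the electronic interaction energy of -13.7 kcal/mol between them add up to the barrier of 7.6 kcal/mol in electronic energy above the separated molecules at B3LYP-D3(BJ)/def2-SVP in the gas phase.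

Over the whole path, the calculation arrives at a reaction energy in electronic energy between the minima at the two ends of the path at ωB97M-V/def2-TZVP//B3LYP-D3(BJ)/def2-SVP in the gas phase that comes to -52.7 kcal/mol. The climb to the saddle point comes out as a 22.3 kcal/mol barrier in electronic energy above the complex of the two partners at ωB97M-V/def2-TZVP//B3LYP-D3(BJ)/def2-SVP in the gas phase. The blind forecast of 20.0 kcal/mol for the barrier in electronic energy above the complex of the two partners at ωB97M-V/def2-TZVP//B3LYP-D3(BJ)/def2-SVP in the gas phase came out 2.3 kcal/mol too low.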